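`C/[C:4]([CH3:7])=[CH:2]/[CH:6]=[N:8]/c1ccc(C(=O)C(F)(F)F)cc1`

The methyl carbon C7 sits on C4, and C4 carries a second methyl group as well. C4 is double-bonded to C2, C2 is joined to the imine carbon C6, and C6 is double-bonded to N8. On N8 sits a benzene ring with a trifluoroacetyl group at the position opposite the nitrogen. H7 is one of the hydrogens of the methyl group at C7. The step as drawn is `C/[C:4]([CH3:7])=[CH:2]/[CH:6]=[N:8]/c1ccc(C(=O)C(F)(F)F)cc1>>C[C:4](=[CH2:7])/[CH:2]=[CH:6]\[NH:8]c1ccc(C(=O)C(F)(F)F)cc1`.

As drawn, from left to right, this step is a [1,5] sigmatropic shift of hydrogen from a methyl group, cis to the imine carbon and facing the lone pair of nitrogen, to the nitrogen of a 1-azadiene, giving a dienamine. H7-N8 forms and H7-C7 breaks. C7-C4 rises to a double bond, C2-C6 rises to a double bond, C4-C2 drops to a single bond and C6-N8 drops to a single bond.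

What should such a shift cost? The forecaster reasoned that pulling a hydrogen off the methyl carbon C7 would be costly. It expected the imine nitrogen to lower the barrier somewhat, and it expected the conjugation in the dienamine to do the same.

How should the bonds move? The forecaster pictured H7 moving between two heavy atoms held in a ring by the conjugated chain. It reasoned that the loss of the bond to C7 and the gain of the bond to N8 should run in concert, with neither leading. The transition state should then lie near the middle of the path, and the profile should be smooth, in a single stage with no intermediate.

Now the path itself. The level is B3LYP-D3(BJ)/def2-SVP in the gas phase, the energies are given in electronic energy and a barrier is counted from the minimum at the reactant end of the path, unless something else is named. Charges are IAO charges and bond orders are Wiberg bond orders in the IAO basis. The atom to watch is H7, between C7 and N8: at 26% of the stretch of the path in which the bonds change, the electronic energy at B3LYP-D3(BJ)/def2-SVP in the gas phase is 16.0 kcal/mol above the minimum at the reactant end of the path, with H7-N8 at 1.64 Å (bond order 0.14), H7-C7 at 1.14 Å (0.77).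

Where does the transition state lie? The transition state comes at 44% of the stretch of the path in which the bonds change. The blind forecast that the transition state would be central holds: the two forming and breaking bonds have made 51% of their change in bond order at the transition state, on average: by that measure (under 40% early, over 60% late) it is central; where it lies on the way, in per cent of the stretch, is another measure.

How high is the transition state? The calculation gives a barrier that comes to 28.7 kcal/mol above the minimum at the reactant end of the path, in electronic energy at ωB97M-V/def2-TZVP//B3LYP-D3(BJ)/def2-SVP in the gas phase. Beside it stands a barrier that comes to 24.5 kcal/mol above the minimum at the reactant end of the path, in electronic energy at B3LYP-D3(BJ)/def2-SVP in the gas phase. The blind forecast of 33.0 kcal/mol for the barrier in electronic energy above the minimum at the reactant end of the path at B3LYP-D3(BJ)/def2-SVP in the gas phase lies 8.5 kcal/mol over the calculated value.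

On the sequence of the two bonds, the blind forecast that the two bonds would change together along the path is left without a verdict here. The forecast that the path would run in one stage holds: along the path the bonds change in one stage.

Then H7 again, with C7 and N8 on either side: at 74% of the stretch of the path in which the bonds change, the electronic energy at B3LYP-D3(BJ)/def2-SVP in the gas phase is 12.5 kcal/mol above the minimum at the reactant end of the path, with H7-N8 at 1.04 Å (bond order 0.78), H7-C7 at 1.78 Å (0.10).

The point at 74% of that stretch is not the path's end: its energy stands 12.4 kcal/mol above the minimum at the product end of the path. For the whole step the calculation records a 0.1 kcal/mol reaction energy between the minima at the two ends of the path, in electronic energy at B3LYP-D3(BJ)/def2-SVP in the gas phase.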